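`N#CCC[CH2:4][c:6]1[n:7][o:8][c:3](=O)[o:5]1>>N#CCC[CH2:4][N:7]=[C:6]=[O:5].O=[C:3]=[O:8]`

`O=[c:3]1[o:8][n:7][c:6]([CH2:4]CC2CCC2)[o:5]1>>O=[C:3]=[O:8].C1CC(C[CH2:4][N:7]=[C:6]=[O:5])C1`

The two reactions shown share their class: either one, taken from left to right as drawn, is a loss of carbon dioxide from a dioxazolone to an isocyanate (the Lossen type).

The cyanomethyl member and the cyclobutyl member both carry the same five-membered dioxazolone ring on a carbon chain. On the left-hand side of each reaction stands one molecule, the ring with its chain. The ring runs C6, N7, O8, C3, O5 and back to C6; C3 also bears a carbonyl oxygen, and the chain is attached to C6 through the methylene carbon C4. On the right-hand side stand two molecules: an isocyanate, with the chain on N7, then C6, then O5, and carbon dioxide, built from C3, O8 and the carbonyl oxygen. Three bonds are gone: C4-C6, N7-O8 and C3-O5. One bond is new: C4-N7. C6-O5 rises to a double bond, and so does O8-C3. The one thing changed from one member to the other is the group on the chain: a cyanomethyl group in the cyanomethyl member, a cyclobutyl group in the cyclobutyl member. On both sides of each reaction, that group is bonded to the chain carbon next to C4, further off from the atoms whose bonds change.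

The structures of reactants and products were optimised once, in the gas phase, and both media use them; a reaction energy is, for both members, the difference between the separate, relaxed molecules of the two sides, left-hand side subtracted from right-hand side; what is compared throughout is the electronic reaction energy at B3LYP-D3(BJ)/def2-SVP; reaction energies are ranked with their signs, the more negative being the lower, and not ranked at 1.0 kcal/mol or less apart. The cyanomethyl member has a reaction energy of -39.5 kcal/mol in the gas phase, the cyclobutyl member one of -38.1 kcal/mol; the cyanomethyl member's reaction energy is the lower of the two, by 1.4 kcal/mol. The cyanomethyl member's reaction energy in a conductor-like polarizable continuum model of toluene amounts to -38.8 kcal/mol, the cyclobutyl member's to -37.5 kcal/mol, so that the cyanomethyl member lies 1.3 kcal/mol lower. Run the cyclobutyl member's reaction forwards and the cyanomethyl member's backwards, on paper: the energy of that exchange is the cyclobutyl member's reaction energy less the cyanomethyl member's. The cyanomethyl member's reaction energy shifts by +0.7 kcal/mol between the gas phase and the conductor-like model of toluene; the cyclobutyl member's shifts by +0.6 kcal/mol; with its sign, the difference is +1.4 kcal/mol before and +1.3 kcal/mol after the change, 0.1 kcal/mol apart. The count for this class covers 269 pairs built from 190 reactions: one reaction energy shifts by 0.6 kcal/mol and a pair's difference by 0.1 kcal/mol (median sizes); in eight pairs out of ten the difference changes by 0.3 kcal/mol at most; a lower member can be named in the gas phase in 104 pairs: in the conductor-like model of toluene the same member is lower in 100, the other in none, and the call is too close in 4; this pair is part of that count. In the case of one more pair from this class, the difference in the gas phase is kept as the estimate in the conductor-like model of toluene, with 0.3 kcal/mol either way covering eight cases out of ten; the lower member stays the lower in 100 of 104 pairs that can be ranked; for a single reaction energy the median shift is 0.6 kcal/mol, two times the difference's 0.1 kcal/mol or more; the 0.3 kcal/mol reflects how the differences scatter, not how accurate the continuum model is. Held against that rule, this pair's difference changes by 0.1 kcal/mol, within the rule's 0.3 kcal/mol; and the cyanomethyl member keeps the lower reaction energy from the gas phase to the conductor-like model of toluene.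

How often such an estimate holds was counted on some computed cases of the class; for further cases it may hold less often.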